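Which bonds have to be made and broken in `CCC[C:5]#[N+:3][CH-:2]/[CH:6]=[CH:8]/C>>CCC[C:5]1=[N:3][CH:2]=[CH:6][C@H:8]1C`? As drawn, from left to right, this step is a 1,5-electrocyclisation of a C-vinyl nitrile ylide. The bond you have to make is C5-C8, and as drawn none breaks outright. What does the reactant offer? An open chain: C5 bears a propyl group and is triply bonded to N3, which carries the formal plus charge; C2, bonded to N3, carries the formal minus charge and one hydrogen; C6 joins C2 by a single bond and C8 by a double bond; C8 bears a methyl group and a hydrogen. What else must change? C5-N3 drops to a double bond, C2-C6 rises to a double bond, and C6-C8 drops to a single bond. What is new in the product? A neutral five-membered ring, closed by C5-C8, with C8 now a stereocentre. In the steps of this class one molecule passes through the saddle point; either barrier is a height above the reactant at its lowest located minimum; energies, harmonic frequencies and geometries are from B3LYP-D3(BJ)/def2-SVP, gas phase. No vibration is ever at rest; what all of them keep at absolute zero is the zero-point energy, and its change enters the barrier. On this step a correction of -0.3 kcal/mol links the electronic barrier, 13.1 kcal/mol, to the barrier with zero-point energy, 12.8 kcal/mol. -0.4 kcal/mol is the median correction over 145 of the class's steps, and -0.6 kcal/mol to -0.2 kcal/mol holds four in five of them; the step told here lies inside that range. Once 0.4 kcal/mol was taken off, the electronic barrier came within the margin, 0.2 kcal/mol, of the barrier with zero-point energy in at least four of five counted steps; estimate a further step likewise. The rule's answer for this step is 12.7 kcal/mol, the calculated barrier 12.8 kcal/mol; they part by 0.1 kcal/mol: inside the margin.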